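The question: which bonds change in this rearrangement of a silyl-substituted cyclopentadiene, and how high is its barrier?

In the reactant `C[SiH:7](C)[C@H:6]1[CH:1]=[CH:4][CH:3]=[C:2]1c1ncco1`, the five-membered carbon ring holds C6, C1, C4, C3 and C2. C6 is the saturated ring carbon: it bears a hydrogen and the dimethylsilyl group, whose silicon is Si7. Its ring neighbour C2 bears the oxazole ring, attached through the carbon that stands between the oxazole nitrogen and the oxazole oxygen, and C2 carries no hydrogen. The two ring double bonds are C1-C4 and C2-C3, so the carbon next to the silicon-bearing C6 is doubly bonded and substituted. C6 carries four different groups, which makes it a stereocentre.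

The reaction as drawn is `C[SiH:7](C)[C@H:6]1[CH:1]=[CH:4][CH:3]=[C:2]1c1ncco1>>C[SiH:7](C)[C@@:2]1(c2ncco2)[CH:6]=[CH:1][CH:4]=[CH:3]1`.

In the product `C[SiH:7](C)[C@@:2]1(c2ncco2)[CH:6]=[CH:1][CH:4]=[CH:3]1`, Si7 stands on C2, which carries the silyl group and the oxazole ring and is now the saturated ring carbon. C6 keeps its hydrogen, and the silicon keeps its own hydrogen and its two methyl groups. The silicon has thus passed from one ring carbon to the adjacent one. The Si7-C6 bond breaks and the Si7-C2 bond forms in the same step. C6-C1 rises to a double bond, and C3-C4 rises to a double bond. C2-C3 drops to a single bond, and C4-C1 drops to a single bond. The ring is therefore a cyclopentadiene on both sides of the arrow.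

Energies are electronic, at B3LYP-D3(BJ)/def2-SVP; the barrier is counted from the minimum at the reactant end of the path; each number in a solvent rests on single points at the gas-phase geometries and is set against the gas phase; 0.5 kcal/mol or less counts as about the same.

In the calculation, the passage of Si7 from C6 to C2 has a barrier of 18.1 kcal/mol in the gas phase.

The conductor-like model lowers the barrier by 0.8 kcal/mol in acetonitrile and lowers it by 0.4 kcal/mol in toluene: the second counts as about the same as in the gas phase.

SMD lowers the barrier by 0.7 kcal/mol in acetonitrile and lowers it by 0.1 kcal/mol in toluene: the second counts as about the same as in the gas phase.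

For each solvent the two continuum models, the conductor-like one and SMD, give barriers within 0.5 kcal/mol of each other.

Charges are IAO charges.

The labelled atoms are the silicon Si7 and the five ring carbons C1, C2, C3, C4 and C6, and at them Si7-C6 breaks, Si7-C2 forms, C6-C1 and C3-C4 rise to double bonds, and C2-C3 and C4-C1 drop to single bonds.

At the transition state the labelled atoms bear about as much charge, signs aside, as at the reactant end of the path.

In every 100 steps computed alike whose labelled atoms bear about as much charge, signs aside, at the transition state, acetonitrile in the conductor-like model lowers the barrier in 48, raises it in 17 and leaves it about the same in 35: this step belongs to the 48 with the lower barrier; in SMD acetonitrile lowers this step's barrier.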